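How high is the barrier of this step, and from where do I count it?

Let us begin with the drawing: `[N-:6]=[N+:5]=[O:3].COC[C:1]1=[CH:8]CCC1>>COC[C@@:1]12CCC[C@@H:8]1[N:6]=[N:5][O:3]2`. C1 carries the methoxymethyl group and stands in a five-membered ring. C8, its neighbour across the double bond, carries one hydrogen and belongs to the same ring. O3 and N6 are the two ends of `[N-:6]=[N+:5]=[O:3]`, with N5 between them. Two bonds form, O3-C1 and N6-C8, and the atoms O3, N5, N6, C8 and C1 make up the new ring. C1-C8 and O3-N5 each drop to a single bond.

The step drawn here, read from left to right, is a 1,3-dipolar cycloaddition of nitrous oxide to an alkene.

Now think ahead from the structures. The forecaster reasoned that nitrous oxide was a poor, weakly polarizable dipole. It expected a large gap between the frontier orbitals of the dipole and those of the alkene. Bending the linear dipole should add to the cost of the climb. For the energy of the whole step, the forecaster reasoned that two pi bonds were traded for two sigma bonds, which should normally pay. It reasoned that the bonds of nitrous oxide were strong and the new ring bonds weak, so the gain should be moderate.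

First the convention: the level is ωB97M-V/def2-TZVP//B3LYP-D3(BJ)/def2-SVP in the gas phase, the energies are given in electronic energy and a barrier is counted from the separated molecules, unless something else is named. The calculation gives a 26.2 kcal/mol barrier in electronic energy above the separated molecules at ωB97M-V/def2-TZVP//B3LYP-D3(BJ)/def2-SVP in the gas phase. The blind forecast of 28.0 kcal/mol for the barrier in electronic energy above the separated molecules at ωB97M-V/def2-TZVP//B3LYP-D3(BJ)/def2-SVP in the gas phase lies 1.8 kcal/mol over the calculated value and counts as a hit.

Your second question concerns the zero. The two molecules can also be counted from the complex that they form. With that complex as zero, the calculation arrives at a 29.4 kcal/mol barrier in electronic energy above the complex of the two partners at ωB97M-V/def2-TZVP//B3LYP-D3(BJ)/def2-SVP in the gas phase. The gap between the two zeros can be read at one further level as well. Counted from the complex of the two partners the barrier in electronic energy at B3LYP-D3(BJ)/def2-SVP in the gas phase is 4.6 kcal/mol higher than counted from the separated molecules. One caution: in a basis of this size each partner borrows the other's basis functions once the two are close, which lowers the complex and the transition state by a few kcal/mol against the separated molecules (basis-set superposition).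

Now keep the structures and change the method. Level after level on the same structures (the saddle point and the minima on both sides, from B3LYP-D3(BJ)/def2-SVP), the barrier in electronic energy above the separated molecules in the gas phase reads 20.4 kcal/mol at B3LYP-D3(BJ)/def2-SVP, 24.2 kcal/mol at PBE0-D3(BJ)/def2-TZVP, 25.1 kcal/mol at ωB97X-D/def2-SVP, 29.2 kcal/mol at ωB97X-D/def2-TZVP and 26.2 kcal/mol at ωB97M-V/def2-TZVP. Each shift can be read on its own. Going from B3LYP-D3(BJ)/def2-SVP to PBE0-D3(BJ)/def2-TZVP//B3LYP-D3(BJ)/def2-SVP, in electronic energy in the gas phase, raises the barrier, counted from the separated molecules, by 3.8 kcal/mol. Likewise, going from B3LYP-D3(BJ)/def2-SVP to ωB97X-D/def2-SVP//B3LYP-D3(BJ)/def2-SVP, in electronic energy in the gas phase, raises the barrier, counted from the separated molecules, by 4.7 kcal/mol. Lastly, going from B3LYP-D3(BJ)/def2-SVP to ωB97X-D/def2-TZVP//B3LYP-D3(BJ)/def2-SVP, in electronic energy in the gas phase, raises the barrier, counted from the separated molecules, by 8.8 kcal/mol.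

The step ends at `COC[C@@]12CCC[C@@H]1N=NO2`. The path closes with a reaction energy that comes to -12.7 kcal/mol in electronic energy between the minima at the two ends of the path at ωB97M-V/def2-TZVP//B3LYP-D3(BJ)/def2-SVP in the gas phase. The same path carries a reaction energy that comes to -7.1 kcal/mol in electronic energy between the minima at the two ends of the path at B3LYP-D3(BJ)/def2-SVP in the gas phase. The two sides also show a reaction energy that comes to -18.6 kcal/mol in electronic energy between the separate, relaxed molecules of the two sides at ωB97M-V/def2-TZVP//B3LYP-D3(BJ)/def2-SVP in the gas phase. The blind forecast of -15.0 kcal/mol for the reaction energy in electronic energy between the separate, relaxed molecules of the two sides at ωB97M-V/def2-TZVP//B3LYP-D3(BJ)/def2-SVP in the gas phase lies 3.6 kcal/mol over the calculated value.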